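On the left of `COC(=O)[C:9](/[CH:8]=[CH:1]/c1ccccc1Cl)=[N+:5]=[N-:4]>>COC(=O)[C:9]1=[CH:8][C@@H:1](c2ccccc2Cl)[N:4]=[N:5]1`, C9 carries the ester group and the diazo unit, whose terminal nitrogen is N4, while C1 carries the ortho-chlorinated aryl ring and one hydrogen. C8 links these two carbons and bears one hydrogen of its own. The product holds a five-membered ring.

The step drawn here, read from left to right, is a 1,5-electrocyclisation of a vinyldiazo compound to a 3H-pyrazole.

Which bonds change as drawn? C1-N4 forms. C8-C9 rises to a double bond, and C1-C8 and N5-C9 drop to single bonds.

How high should the climb be? The forecaster reasoned that the ester group on C9 would temper the nucleophilicity of N4. It reasoned that the ring closure would therefore be undemanding. It pictured good orbital overlap in the closing ring. It expected the aryl group on C1 to lose its conjugation with the alkene and to raise the barrier slightly.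

How much energy should the step give back? The forecaster reasoned that the diazo group would release stored energy on becoming a cyclic azo unit. It expected the exchange of a carbon-carbon pi bond for a new carbon-nitrogen bond to pay as well. It judged that the lost conjugation of the aryl ring would temper that release. It expected the step to give energy back overall.

What does the calculation say about the climb? As a convention, unless something else is named, an energy here is an electronic energy at ωB97M-V/def2-TZVP on geometries from B3LYP-D3(BJ)/def2-SVP in the gas phase, and a barrier is counted from the minimum at the reactant end of the path. The ring closure has a barrier in electronic energy above the minimum at the reactant end of the path at ωB97M-V/def2-TZVP//B3LYP-D3(BJ)/def2-SVP in the gas phase that comes to 27.5 kcal/mol. On the height of this climb, the blind forecast of 22.0 kcal/mol for the barrier in electronic energy above the minimum at the reactant end of the path at ωB97M-V/def2-TZVP//B3LYP-D3(BJ)/def2-SVP in the gas phase came out 5.5 kcal/mol too low.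

What happens when the kind of energy changes? With zero-point energy included, the step shows a barrier in electronic energy with zero-point energy above the minimum at the reactant end of the path at ωB97M-V/def2-TZVP//B3LYP-D3(BJ)/def2-SVP in the gas phase that comes to 26.5 kcal/mol. Enthalpy brings a barrier in enthalpy above the minimum at the reactant end of the path at ωB97M-V/def2-TZVP//B3LYP-D3(BJ)/def2-SVP in the gas phase that comes to 25.8 kcal/mol.

The free energy of activation is the difference in Gibbs free energy between the saddle point and the starting minimum, the quantity that enters the rate of a step. The calculation puts forward a barrier in free energy (harmonic, 1 atm) above the minimum at the reactant end of the path at ωB97M-V/def2-TZVP//B3LYP-D3(BJ)/def2-SVP in the gas phase that comes to 28.1 kcal/mol. The treatment of low modes brings a barrier in free energy (low modes after Grimme, 1 atm) above the minimum at the reactant end of the path at ωB97M-V/def2-TZVP//B3LYP-D3(BJ)/def2-SVP in the gas phase that comes to 27.6 kcal/mol. The standard state comes next, with a barrier in free energy (harmonic, 1 M) above the minimum at the reactant end of the path at ωB97M-V/def2-TZVP//B3LYP-D3(BJ)/def2-SVP in the gas phase that comes to 28.1 kcal/mol and a barrier in free energy (low modes after Grimme, 1 M) above the minimum at the reactant end of the path at ωB97M-V/def2-TZVP//B3LYP-D3(BJ)/def2-SVP in the gas phase that comes to 27.6 kcal/mol.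

What do other functionals say on the same geometries? The barrier in electronic energy above the minimum at the reactant end of the path in the gas phase, always with the saddle point and the minima on both sides as optimised at B3LYP-D3(BJ)/def2-SVP, comes to 27.2 kcal/mol at B3LYP-D3(BJ)/def2-SVP, 26.2 kcal/mol at PBE0-D3(BJ)/def2-TZVP, 28.9 kcal/mol at ωB97X-D/def2-TZVP and 27.5 kcal/mol at ωB97M-V/def2-TZVP. Set against the level of the geometry, in electronic energy in the gas phase, the change from B3LYP-D3(BJ)/def2-SVP to PBE0-D3(BJ)/def2-TZVP//B3LYP-D3(BJ)/def2-SVP moves the barrier, counted from the minimum at the reactant end of the path, by 1.0 kcal/mol, which counts as about the same. In electronic energy in the gas phase, the change from B3LYP-D3(BJ)/def2-SVP to ωB97X-D/def2-TZVP//B3LYP-D3(BJ)/def2-SVP raises the barrier, counted from the minimum at the reactant end of the path, by 1.7 kcal/mol.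

What does a surrounding continuum do to the climb? Going from the gas phase to a conductor-like polarizable continuum model of toluene at B3LYP-D3(BJ)/def2-SVP, in electronic energy, moves the barrier, counted from the minimum at the reactant end of the path, by 0.4 kcal/mol, which counts as about the same, while going from the gas phase to the SMD (solvation model based on density) continuum model of toluene at B3LYP-D3(BJ)/def2-SVP, in electronic energy, moves the barrier, counted from the minimum at the reactant end of the path, by 0.6 kcal/mol, which counts as about the same. Going from the gas phase to a conductor-like polarizable continuum model of acetonitrile at B3LYP-D3(BJ)/def2-SVP, in electronic energy, moves the barrier, counted from the minimum at the reactant end of the path, by 0.8 kcal/mol, which counts as about the same, while going from the gas phase to the SMD (solvation model based on density) continuum model of acetonitrile at B3LYP-D3(BJ)/def2-SVP, in electronic energy, lowers the barrier, counted from the minimum at the reactant end of the path, by 1.2 kcal/mol.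

Where does the step lead? The step carries a reaction energy in electronic energy between the minima at the two ends of the path at B3LYP-D3(BJ)/def2-SVP in the gas phase that comes to 6.2 kcal/mol. It also carries a reaction energy in electronic energy between the minima at the two ends of the path at ωB97M-V/def2-TZVP//B3LYP-D3(BJ)/def2-SVP in the gas phase that comes to -3.5 kcal/mol. The blind forecast of -21.0 kcal/mol for the reaction energy in electronic energy between the minima at the two ends of the path at ωB97M-V/def2-TZVP//B3LYP-D3(BJ)/def2-SVP in the gas phase came out 17.5 kcal/mol too low.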